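Formic acid, `O[CH:4]=[O:8]`, has at C4 a double bond to O8, a hydroxyl group and a hydrogen. The second molecule, `C=[C:3](C)[NH:5]N`, is a hydrazine with an alkenyl substituent: N5 bears a hydrogen, an amino group and C3, while C3 bears a methyl group and a terminal methylene joined to it by a carbon-carbon double bond. C3 and N5 are directly bonded, as are C4 and O8, so each molecule brings one bond between two reacting atoms. The reaction as drawn is `O[CH:4]=[O:8].C=[C:3](C)[NH:5]N>>C=[C:3](C)[O:8][CH:4](O)[NH:5]N`. The steps of its class are taken from two public data sets and computed anew: those in which the same pattern of bonds between the same elements forms, breaks and changes in order.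

Four labelled atoms take part: C3 and N5 from the hydrazine, C4 and O8 from the acid. Two bonds form, N5-C4 and C3-O8, and one bond breaks, N5-C3. The C4-O8 double bond drops to a single bond. At the saddle point the reacting atoms form a ring of four atoms, running C3, N5, C4, O8. No hydrogen changes its place in the drawn structures. The hydroxyl group and the hydrogen remain on C4, N5 keeps its hydrogen and its amino group, and the methyl group and the carbon-carbon double bond remain at C3. The product, `C=[C:3](C)[O:8][CH:4](O)[NH:5]N`, has two new bonds. C3 now bears O8 in the place of N5, and C4 now bears N5, with O8 held by a single bond, so that O8 links C3 to C4.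

Electronic energies in the gas phase, barriers from the separated molecules; both levels on geometries from B3LYP-D3(BJ)/def2-SVP. -0.7 kcal/mol: by so much this step's barrier moves from M06-2X/def2-TZVP, 58.7 kcal/mol, to ωB97M-V/def2-TZVP, 58.0 kcal/mol. For that change the class's median is -1.0 kcal/mol over 121 steps computed alike; eight of ten lie between -2.4 kcal/mol and -0.1 kcal/mol; this step lies inside that span. A next step of this class computed alike: its barrier at M06-2X/def2-TZVP plus the class's median, give or take 1.4 kcal/mol, is what to expect at ωB97M-V/def2-TZVP: it held in eight of ten or more of these steps. On this step itself 58.7 kcal/mol with the median added gives 57.7 kcal/mol, 0.3 kcal/mol from the 58.0 kcal/mol at ωB97M-V/def2-TZVP: within that allowance; taken as it is, the barrier at M06-2X/def2-TZVP misses that at ωB97M-V/def2-TZVP by 0.7 kcal/mol; this step is one of the 121 steps counted.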